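The forecaster thought at once of a cycloaddition between a ring diene and an alkene that carries an aldehyde group. Let us put both molecules on the board and follow that thought along.

To fix our names, partner A is `Br[c:9]1[cH:6][cH:3][cH:4]o1`, which bears C3, C4, C6 and C9, and partner B is `[CH2:5]=[C:8](F)C=O`, which bears C5 and C8. On the drawing, two new bonds are needed: C4-C5 forms, and C9-C8 forms. C9 carries the bromine, C4 carries only a hydrogen. C8 carries the fluorine and the aldehyde group, C5 is the methylene end. Inside the ring of partner A, C9-C6 drops to a single bond, C3-C4 drops to a single bond, and C6-C3 rises to a double bond. In partner B, C8-C5 drops to a single bond. The ring oxygen ends as a bridge in the bicyclic product `O=C[C@]1(F)C[C@H]2C=C[C@]1(Br)O2`. We take the exo approach, with the aldehyde's carbonyl group s-cis to the reacting double bond beside it.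

Now the reasoning from the structures alone. The forecaster reasoned that the aldehyde group and the fluorine leave the alkene short of electrons, so that electron density should flow from the furan ring toward it. It reasoned that the methylene end would accept that density most readily. The forecaster judged the hydrogen-bearing terminus of the diene to be its most nucleophilic carbon. The bond between those two carbons was therefore expected to be the tighter one at the saddle point. The other bond should stay long, the forecaster argued, since it joins two heavily substituted carbons and since the polarization should work for the other end. On the barrier, the forecaster thought that the furan ring must give up its special stabilization, which should make the climb harder than for an open-chain diene, while the substituents on the alkene should ease it. The forecaster expected the product side to gain only a limited amount of energy and pictured bonds partly made and a ring partly distorted, so it guessed a transition state of central character.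

We turn to the optimised saddle point, where the reacting atoms form a ring of six. For the bond at the methylene end, the geometry has a C4-C5 distance of 1.86 Å at the transition state. Against that length, the forecast of 2.08 Å for C4-C5 came out 0.22 Å too long. At the substituted end we find a C9-C8 distance of 2.62 Å. The forecast of 2.62 Å for C9-C8 came out exactly right, which counts as a hit.

How far have the two bonds come? A word on definitions: the bond orders are of Wiberg's kind, in the IAO basis and the charges are IAO charges, at B3LYP-D3(BJ)/def2-SVP. By that measure, C4-C5 has made 61% of its change in bond order at the transition state, and C9-C8 has made 21% of its change in bond order. Across the pair, on average the two forming bonds stand at 41% of their change in bond order. As to where that places the saddle point along the path, the blind forecast that the transition state would be central holds: the transition state is central.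

What remains is the height of the climb. Our convention: unless something else is named, an energy here is an electronic energy at ωB97M-V/def2-TZVP on geometries from B3LYP-D3(BJ)/def2-SVP in the gas phase, and a barrier is counted from the separated molecules. The distortion analysis says that the 17.7 kcal/mol of electronic energy to distort partner A, the 12.9 kcal/mol of electronic energy to distort partner B and the electronic interaction energy of -17.3 kcal/mol between them add up to the barrier of 13.3 kcal/mol in electronic energy above the separated molecules at B3LYP-D3(BJ)/def2-SVP in the gas phase. With the single-point energy, we arrive at a 19.8 kcal/mol barrier in electronic energy above the separated molecules at ωB97M-V/def2-TZVP//B3LYP-D3(BJ)/def2-SVP in the gas phase. For this last item, the blind forecast of 18.0 kcal/mol for the barrier in electronic energy above the separated molecules at ωB97M-V/def2-TZVP//B3LYP-D3(BJ)/def2-SVP in the gas phase came out 1.8 kcal/mol too low, which counts as a hit.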